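On seeing the structures, the forecaster thought of a methyl group shuttling across a small ring of reacting atoms. What can be read from the drawing comes before any opinion. The reactant is `CC(N)C(C)C(=O)O`, with labels `C[CH:4]([C:8](=O)O)[CH:5](N)[CH3:6]`. C4 carries the carboxyl carbon C8, its neighbour C5 carries the amino group and the methyl carbon C6. The products are `C/[CH:4]=[CH:5]/N` and `[CH3:6][C:8](=O)O`. To get there, C5-C6 breaks, C4-C8 breaks, C6-C8 forms, and C4-C5 rises to a double bond. The four reacting carbons make a ring of four atoms at the saddle point.

What did the forecaster make of this? The forecaster reasoned that an exchange of sigma bonds in so small a ring should be electronically unfavourable. It reasoned that the orbitals of the migrating methyl group could overlap only poorly with the old and the new partner at once, and that the trigonal carboxyl carbon would have to rehybridise while giving up C4. In the forecaster's view the amino group would help only through its lone pair next to the developing double bond, and the acid fragment should be a poor leaving group when it is attached through carbon. The forecaster concluded that the barrier would lie above those of ordinary pericyclic processes. The forecaster pictured the methyl group bridged between C5 and C8, so that both breaking bonds should be stretched but not severed. The forecaster judged bond breaking and bond making to be roughly balanced and expected no strong energy release toward the products, so the transition state should be central.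

Now to what has to be known, item by item. What do the reacting bonds look like where the path begins? The optimised reactant minimum has a C4-C8 distance of 1.52 Å at the reactant end of the path and a C5-C6 distance of 1.54 Å. How long is the bond to the carboxyl carbon at the top of the path? The saddle point shows a C4-C8 distance of 1.55 Å at the transition state. On this length, the forecast of 2.15 Å for C4-C8 is 0.60 Å longer than the calculated value. And the bond that ties the methyl group to C5? The same structure has a C5-C6 distance of 2.40 Å. The forecast of 2.10 Å for C5-C6 is 0.30 Å shorter than the calculated value. The contact that closes the ring appears with a C6-C8 distance of 1.92 Å, to be set beside a C6-C8 distance of 1.50 Å at the product end of the path.

Lengths alone do not say how much bonding is left, and a convention is needed for that: the charges are IAO charges and the bond orders are of Wiberg's kind, in the IAO basis, at B3LYP-D3(BJ)/def2-SVP. By this count, C5-C6 has covered 80% of the way to its product bond order at the transition state, while C6-C8 has covered 56% of the way to its product bond order. For the remaining breaking bond, C4-C8 has covered 10% of the way to its product bond order. As for the sequence, along the path C4-C8 lags behind C5-C6, and along the path C6-C8 changes before C4-C8. Does the path fall into separate parts? In the calculation, along the path the bonds change in one stage. Averaged over the ring, the three forming and breaking bonds have made 49% of their change in bond order on average at the transition state. Concerning the place of the saddle point on the path, the blind forecast that the transition state would be central holds: the transition state is central.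

Where does the charge sit on the travelling methyl carbon? The analysis assigns a charge of -0.40 e on C6 at the reactant end of the path and a charge of -0.56 e on C6 at the transition state. Its former partner carries a charge of 0.03 e on C5 at the reactant end of the path and a charge of 0.16 e on C5 at the transition state.

The last question is how high the climb is, and an energy needs its convention: the level is ωB97M-V/def2-TZVP//B3LYP-D3(BJ)/def2-SVP in the gas phase and the energies are given in electronic energy, unless something else is named; a barrier is counted from the minimum at the reactant end of the path. The two ends of the path are separated by a reaction energy in electronic energy between the minima at the two ends of the path at ωB97M-V/def2-TZVP//B3LYP-D3(BJ)/def2-SVP in the gas phase that comes to 16.5 kcal/mol. The calculation finds a barrier of 83.4 kcal/mol in electronic energy above the minimum at the reactant end of the path at ωB97M-V/def2-TZVP//B3LYP-D3(BJ)/def2-SVP in the gas phase. Against that figure, the blind forecast of 82.0 kcal/mol for the barrier in electronic energy above the minimum at the reactant end of the path at ωB97M-V/def2-TZVP//B3LYP-D3(BJ)/def2-SVP in the gas phase lies 1.4 kcal/mol under the calculated value and counts as a hit.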